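The discussion starts at the reactant end of the path, with the reaction as drawn: `c1ccc([C:4]#[N+:6][S-:1])cc1.Fc1cccc([C:3]#[CH:8])c1>>Fc1cccc(-[c:3]2[s:1][n:6][c:4](-c3ccccc3)[cH:8]2)c1`. As drawn, from left to right, this step is a 1,3-dipolar cycloaddition of a nitrile sulfide to an alkyne. In the nitrile sulfide a phenyl ring carries C4, C4 is triply bonded to N6, and N6 is bonded to S1, the terminal atom of the chain; the formal charges are plus on N6 and minus on S1. The alkyne has a benzene ring with one fluorine, and that ring carries C3, which is triply bonded to C8; C8 carries the terminal hydrogen. The product holds a five-membered ring with one sulfur and one nitrogen, and it carries no formal charge. Around that ring the atoms run S1, N6, C4, C8, C3 and back to S1, with the phenyl ring on C4, the hydrogen on C8 and the fluorinated ring on C3. Every atom of the two molecules stands in the product. Two bonds form, C4-C8 and S1-C3, and C4-N6 and C8-C3, drawn as triple bonds in the reactants, stand as ring bonds in the product. What the drawing leaves open is where on the path the transition state lies and how high the barrier stands.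

One convention holds for the discussion: the setting, unless another is named: electronic energy, B3LYP-D3(BJ)/def2-SVP, the gas phase, with a barrier measured from the complex of the two partners. For the bonds, the bond orders are of Wiberg's kind, in the IAO basis. The atoms to look at are C4 with C8 and S1 with C3: 2% into the stretch of the path in which the bonds change, the electronic energy at B3LYP-D3(BJ)/def2-SVP in the gas phase stands at 14.3 kcal/mol above the complex of the two partners; C4-C8 is 2.52 Å long (bond order 0.08), S1-C3 is 3.04 Å long (0.06).

Where on the path does the transition state lie? 19% of the stretch of the path in which the bonds change lies before the transition state. How long are C4-C8 and S1-C3 at that place? 19% into the stretch of the path in which the bonds change, the electronic energy at B3LYP-D3(BJ)/def2-SVP in the gas phase stands at 17.3 kcal/mol above the complex of the two partners; C4-C8 is 2.23 Å long (bond order 0.26), S1-C3 is 2.90 Å long (0.17). How far have the two forming bonds come there? At the transition state the two forming bonds stand, on average, at 18% of their change in bond order; under 40% counts as early and over 60% as late, so it is early; the per cent of the stretch measures something else, the place on the way. How high does the transition state stand? In the calculation the step has a barrier that comes to 17.3 kcal/mol above the complex of the two partners, in electronic energy at B3LYP-D3(BJ)/def2-SVP in the gas phase. Beside it stands a barrier that comes to 20.2 kcal/mol above the complex of the two partners, in electronic energy at ωB97M-V/def2-TZVP//B3LYP-D3(BJ)/def2-SVP in the gas phase. The path runs in one stage.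

Then C4-C8 and S1-C3 are the bonds to look at again: 97% into the stretch of the path in which the bonds change, the electronic energy at B3LYP-D3(BJ)/def2-SVP in the gas phase stands at 54.5 kcal/mol below the complex of the two partners; C4-C8 is 1.47 Å long (bond order 1.18), S1-C3 is 1.90 Å long (1.06). The point at 97% of that stretch is not the path's end: its energy stands 15.1 kcal/mol above the minimum at the product end of the path. Over the whole step the calculation gives a reaction energy of -69.6 kcal/mol between the minima at the two ends of the path, in electronic energy at B3LYP-D3(BJ)/def2-SVP in the gas phase. B3LYP-D3(BJ)/def2-SVP puts this step's reaction energy too high: on the same geometries ωB97M-V/def2-TZVP gives -77.5 kcal/mol.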